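Begin with the structures: `CC(C)(C)[S:6][O:4][CH2:2][C:9]#[C:5]C1OCCO1>>CC(C)(C)[S@@:6](=[O:4])[C:5](C1OCCO1)=[C:9]=[CH2:2]`. On the left, S6 carries a tert-butyl group and is joined to O4. O4 sits on the methylene carbon C2, and C2 is joined to the alkyne carbon C9. The other alkyne carbon, C5, carries a cyclic acetal group. On the right, S6 is joined to C5 and bears O4 as a double-bonded oxygen, while C2 is the methylene end of an allene. The step drawn here, read from left to right, is a [2,3]-sigmatropic rearrangement of a propargylic sulfenate to an allenyl sulfoxide. As drawn, C5-S6 forms and C2-O4 breaks in the same step, and the reacting atoms form a ring of five atoms at the transition state.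

Two things have to be known now: how high the climb is, and where the step ends. What could be said from the structures alone? The forecaster reasoned that the heteroatoms and the polar sulfur would make the transition state soft and early. It expected a barrier somewhat lower than that of a typical sigmatropic shift of an all-carbon chain. The forecaster argued that a weak sulfur-oxygen single bond would give way to a very strong sulfur-oxygen double bond. That gain should outweigh the penalty of making a somewhat less stable allene from an alkyne, so the step should run clearly downhill.

What exactly is being counted? Unless something else is named, barriers are counted from the reactant at its lowest located minimum and given in electronic energy, in the gas phase, at ωB97M-V/def2-TZVP//B3LYP-D3(BJ)/def2-SVP. How high, then, is the saddle point? The calculation gives a 17.6 kcal/mol barrier at ωB97M-V/def2-TZVP//B3LYP-D3(BJ)/def2-SVP in the gas phase, in electronic energy, above the reactant at its lowest located minimum. The blind forecast of 20.0 kcal/mol for the barrier in electronic energy above the reactant at its lowest located minimum at ωB97M-V/def2-TZVP//B3LYP-D3(BJ)/def2-SVP in the gas phase turned out 2.4 kcal/mol too high.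

Can one number be quoted alone? Other levels on the same geometries put that to the test. On the geometries optimised at B3LYP-D3(BJ)/def2-SVP, the saddle point's and those of the minima on both sides, the barrier in electronic energy above the reactant at its lowest located minimum in the gas phase comes to 18.4 kcal/mol at B3LYP-D3(BJ)/def2-SVP, 13.7 kcal/mol at B3LYP-D3(BJ)/def2-TZVP, 23.2 kcal/mol at M06-2X/6-31G(d), 17.4 kcal/mol at PBE0-D3(BJ)/def2-SVP and 17.6 kcal/mol at ωB97M-V/def2-TZVP. Take the shifts one at a time, starting from the level of the geometry. From B3LYP-D3(BJ)/def2-SVP to B3LYP-D3(BJ)/def2-TZVP//B3LYP-D3(BJ)/def2-SVP the barrier, counted from the reactant at its lowest located minimum, falls by 4.7 kcal/mol; both barriers are in electronic energy in the gas phase. From B3LYP-D3(BJ)/def2-SVP to M06-2X/6-31G(d)//B3LYP-D3(BJ)/def2-SVP the barrier, counted from the reactant at its lowest located minimum, rises by 4.8 kcal/mol; both barriers are in electronic energy in the gas phase. From B3LYP-D3(BJ)/def2-SVP to PBE0-D3(BJ)/def2-SVP//B3LYP-D3(BJ)/def2-SVP the barrier, counted from the reactant at its lowest located minimum, moves by 1.0 kcal/mol: the two values count as about the same; both barriers are in electronic energy in the gas phase.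

Does a continuum around the molecule move the saddle point? At B3LYP-D3(BJ)/def2-SVP, in electronic energy, a conductor-like polarizable continuum model of acetonitrile in place of the gas phase moves the barrier, counted from the reactant at its lowest located minimum, by 0.0 kcal/mol: the two values count as about the same. At B3LYP-D3(BJ)/def2-SVP, in electronic energy, the SMD (solvation model based on density) continuum model of acetonitrile in place of the gas phase moves the barrier, counted from the reactant at its lowest located minimum, by 0.5 kcal/mol: the two values count as about the same. The other medium on hand gets the same two treatments. At B3LYP-D3(BJ)/def2-SVP, in electronic energy, a conductor-like polarizable continuum model of toluene in place of the gas phase moves the barrier, counted from the reactant at its lowest located minimum, by 0.0 kcal/mol: the two values count as about the same. At B3LYP-D3(BJ)/def2-SVP, in electronic energy, the SMD (solvation model based on density) continuum model of toluene in place of the gas phase moves the barrier, counted from the reactant at its lowest located minimum, by 0.8 kcal/mol: the two values count as about the same.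

Where does the step lead? The path ends with a reaction energy of 2.8 kcal/mol at B3LYP-D3(BJ)/def2-SVP in the gas phase, in electronic energy, between the minima at the two ends of the path. The calculation also reaches a reaction energy of -4.4 kcal/mol at ωB97M-V/def2-TZVP//B3LYP-D3(BJ)/def2-SVP in the gas phase, in electronic energy, between the minima at the two ends of the path. Next stands a reaction energy of -5.3 kcal/mol at ωB97M-V/def2-TZVP//B3LYP-D3(BJ)/def2-SVP in the gas phase, in electronic energy, between the reactant and the product, each at its lowest located minimum. The blind forecast of -22.0 kcal/mol for the reaction energy in electronic energy between the reactant and the product, each at its lowest located minimum at ωB97M-V/def2-TZVP//B3LYP-D3(BJ)/def2-SVP in the gas phase turned out 16.7 kcal/mol too low.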